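The bonds to make are read off `[CH:4]#[N+:6][CH2-:5].C[Si](C)(C)CC[C:8]#[CH:1]>>C[Si](C)(C)CC[C:8]1=[CH:1][CH:4]=[N:6][CH2:5]1`: C4-C1 and C5-C8, each joining carbon to carbon. As drawn, from left to right, this step is a 1,3-dipolar cycloaddition of a nitrile ylide to an alkyne. On the left stands the ylide `[CH:4]#[N+:6][CH2-:5]`, a chain of three atoms: carbon, nitrogen, carbon. C4 is the carbon of the triple bond and carries one hydrogen. N6 carries the formal positive charge, and C5 is a methylene end with the formal negative charge. Beside it stands the alkyne `[CH:1]#[C:8]CC[Si](C)(C)C`, whose triple bond lies at the end of its chain. C1 carries one hydrogen. C8 carries the side chain: two methylene groups in a row, then a trimethylsilyl group. On the right stands one molecule, `C[Si](C)(C)CC[C:8]1=[CH:1][CH:4]=[N:6][CH2:5]1`, and it has no formal charges. Its ring has five atoms, four carbons and one nitrogen, and holds two double bonds. No connection between two atoms is gone outright on the product side. C1-C8 is a triple bond on the left and a double bond on the right. The carbon-nitrogen triple bond of the ylide appears as a carbon-nitrogen double bond in the ring. C5, now the methylene of the ring, stands between N6 and C8. A reaction energy is the difference between the separate, relaxed molecules of the two sides; the comparison is of electronic energies in the gas phase; one set of geometries, optimised at B3LYP-D3(BJ)/def2-SVP, serves both levels. From B3LYP-D3(BJ)/def2-SVP to B3LYP-D3(BJ)/def2-TZVP this step's reaction energy goes from -93.8 kcal/mol to -87.9 kcal/mol; that is a shift of +5.9 kcal/mol. For this class (296 counted steps), the same change of level shifts the reaction energy by +5.6 kcal/mol in the median, by +5.1 kcal/mol to +6.4 kcal/mol in eight of ten; this step is among those counted and lies inside that span. As to a further step of the class, add 5.6 kcal/mol to the value at B3LYP-D3(BJ)/def2-SVP, and the result estimates that step's reaction energy at B3LYP-D3(BJ)/def2-TZVP, give or take 0.8 kcal/mol, as far as that span reaches from the median; it is the shift's spread that the margin measures: how near either level comes to the true value is another matter. Applied to this step, the rule turns -93.8 kcal/mol into -88.2 kcal/mol (plus 5.6 kcal/mol), where B3LYP-D3(BJ)/def2-TZVP gives -87.9 kcal/mol; the difference, 0.3 kcal/mol, is inside the margin.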